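`C[C:4]#[N+:5][CH2-:1].COC(=O)C[C:7](C)=[CH2:2]>>COC(=O)C[C@@:7]1(C)[C:4](C)=[N:5][CH2:1][CH2:2]1`

`C[C:4]#[N+:5][CH2-:1].CCC[C:7](C)=[CH2:2]>>CCC[C@@:7]1(C)[C:4](C)=[N:5][CH2:1][CH2:2]1`

As drawn, from left to right, either reaction is a 1,3-dipolar cycloaddition of a nitrile ylide to an alkene.

The (methoxycarbonyl)methyl member and the propyl member start from one and the same nitrile ylide. Its three-atom chain runs from C4, which carries a methyl group and is triple-bonded to N5, through the positively charged N5 to C1, a methylene end with the negative charge. The alkene partner in both has a bare methylene end, C2, double-bonded to C7, and C7 carries a methyl group. Two bonds form in both reactions: C4-C7 and C1-C2. Nothing is drawn as breaking outright, and C7-C2 drops to a single bond. The one change is the other group on C7, an atom that gains a bond. In the (methoxycarbonyl)methyl member that group is a methylene carrying a methyl ester, with the ester carbonyl carbon one atom away from C7. In the propyl member it is a plain chain of three carbons. Each product is a five-membered ring with one nitrogen and one carbon-nitrogen double bond. In that ring C4 keeps its methyl group and is double-bonded to N5, C1 and C2 are ring methylenes, and C7 is a quaternary carbon holding its methyl group and the changed group.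

Electronic energy and the gas phase apply to every barrier here; gaps of 1.0 kcal/mol or less are left uncalled; the two barriers have the same kind of zero: the separated molecules; each structure is the one optimised at B3LYP-D3(BJ)/def2-SVP, whatever the level of its energy.

At B3LYP-D3(BJ)/def2-SVP the barrier is 2.0 kcal/mol for the (methoxycarbonyl)methyl member and 6.0 kcal/mol for the propyl member: the two lie 4.0 kcal/mol apart, and the (methoxycarbonyl)methyl member has the lower barrier.

At ωB97M-V/def2-TZVP one finds a barrier of 5.8 kcal/mol for the (methoxycarbonyl)methyl member and of 8.8 kcal/mol for the propyl member; the gap is 3.0 kcal/mol, and the lower barrier is the (methoxycarbonyl)methyl member's.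

The change from B3LYP-D3(BJ)/def2-SVP to ωB97M-V/def2-TZVP moves the (methoxycarbonyl)methyl member's barrier by +3.8 kcal/mol and the propyl member's by +2.8 kcal/mol; the gap, the propyl member's barrier less the (methoxycarbonyl)methyl member's, goes from +4.0 kcal/mol to +3.0 kcal/mol: a move of 1.0 kcal/mol.

Among 84 counted pairs that 96 reactions of the class form, the sizes of the moves have these medians: 2.8 kcal/mol for a barrier, 0.2 kcal/mol for a gap; for eight of ten gaps the move is 0.5 kcal/mol or less; of the 57 pairs with a called gap at B3LYP-D3(BJ)/def2-SVP the order is the same at ωB97M-V/def2-TZVP for 56, the other way round for none and too close to call for 1; this pair is one of those counted.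

When a further pair of the class is taken up, the estimate of the gap at ωB97M-V/def2-TZVP is the gap at B3LYP-D3(BJ)/def2-SVP, to within 0.5 kcal/mol in eight cases of ten; a barrier by itself moves by 2.8 kcal/mol in the median, at least twice as far as a gap (0.2 kcal/mol); these numbers are on the change of level alone, not on how true either level is.

This pair's own move of the gap, 1.0 kcal/mol, lies beyond the 0.5 kcal/mol that covers eight cases of ten; the order of the two holds, with the (methoxycarbonyl)methyl member the lower at B3LYP-D3(BJ)/def2-SVP as at ωB97M-V/def2-TZVP.

How often such an estimate holds was counted on some computed cases of the class; for further cases it may hold less often.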